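In `C[C:5](=O)[CH2:3][C:2](=O)[C:4](N)=O>>O=[C:2]=[CH2:3].C[C:5](=O)[C:4](N)=O`, C4-C5 forms, C3-C5 breaks and C4-C2 breaks. A carbon-carbon bond forms, two carbon-carbon bonds break and a carbon-carbon single bond becomes a double bond: this pattern the step shares with the other members of its class, steps that start from one molecule, all from two public data sets, all recomputed at one level. Membership goes by the changing bonds and by which of them share an atom, not by what else the molecule bears; the largest member has 10 non-hydrogen atoms. The reactant `C[C:5](=O)[CH2:3][C:2](=O)[C:4](N)=O` is an open chain of five carbon atoms with an amide at one end. At the other end a methyl group stands on the ketone carbon C5. C5 is bonded to the methylene carbon C3, and C3 is bonded to a second ketone carbon, C2, so that C3 alone separates the two ketone groups. C2 bears the amide carbon C4, which carries its own oxygen and an amino group. Four atoms take part in the change: C2, C3, C4 and C5. The methyl group on C5 and the amino group on C4 are substituents at two of these reacting atoms. C3-C2 rises to a double bond. At the saddle point the reacting atoms C2, C3, C5 and C4 form a ring of four atoms. One molecule gives two. In the ketene `[CH2:3]=[C:2]=O`, C2 now bears a double bond to C3 as well as one to its oxygen, and C3 bears two hydrogens. In `C[C:5](=O)[C:4](N)=O`, the new bond joins the ketone carbon C5 directly to the amide carbon C4.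
B3LYP-D3(BJ)/def2-SVP for energies, geometries and harmonic frequencies alike, an ideal gas at 298.15 K and 1 atm; in this class one molecule passes through the saddle point, and barriers count from the minimum at the reactant end of the path. From electronic to Gibbs free energy a barrier adds three changes: zero-point energy, thermal enthalpy, and entropy times minus the temperature. A correction of -1.8 kcal/mol leads from this step's barrier of 77.0 kcal/mol in electronic energy to 75.2 kcal/mol in free energy. Four in five of 406 counted steps of the class show a correction from -3.5 kcal/mol to -1.0 kcal/mol, median -2.1 kcal/mol; this step's correction lies inside that range. On a further step of the class take 2.1 kcal/mol off the electronic barrier and keep a margin of 1.4 kcal/mol: that held in at least four of five counted steps. The rule's answer for this step is 74.9 kcal/mol, the calculated barrier 75.2 kcal/mol; they part by 0.3 kcal/mol: inside the margin.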